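`c1cncc([C:2](c2cccnc2)=[O+:4][O-:8])c1.[NH3:6]`

Two pyridine rings sit on C2 of the carbonyl oxide `c1cncc([C:2](c2cccnc2)=[O+:4][O-:8])c1`, and O4 stands next to C2, with O8 bonded to O4 in turn. The other partner is ammonia, `[NH3:6]`, with N6 as its nitrogen and H6 as the one of its three hydrogens that moves. On the product side stands one molecule, `c1cncc([C:2](c2cccnc2)([O:4][OH:8])[NH2:6])c1`. As drawn, from left to right, this step is an addition of an N-H bond across a carbonyl oxide.

The left side holds two separate molecules. In the carbonyl oxide, C2 has three neighbours: two ring carbons and, through a double bond, O4. O4 bears a formal plus charge, and O8, the end of the chain, bears a formal minus charge. Each ring has six atoms, one of them a nitrogen, and one ring carbon stands between that nitrogen and the carbon that carries the ring's link to the rest of the molecule. Ammonia is neutral and has no bond to carbon.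

The right side is a single neutral molecule. C2-N6 forms as a new bond, joining the ammonia nitrogen to the carbon that holds both rings. The N6-H6 bond breaks, and H6 passes from N6 to O8, where O8-H6 forms as a new bond. C2-O4 drops to a single bond, and the formal charges on O4 and O8 are gone. C2 now has four single bonds, to two ring carbons, O4 and N6. N6 ends up in an amino group with two hydrogens, and O4 and O8 make up a hydroperoxide group on C2.

Reaction energies are differences between the separate, relaxed molecules of the two sides; electronic energies in the gas phase are used throughout; one set of geometries, optimised at B3LYP-D3(BJ)/def2-SVP, serves both levels. From B3LYP/def2-SVP to B3LYP-D3(BJ)/def2-SVP this step's reaction energy goes from -35.7 kcal/mol to -40.7 kcal/mol; that is a shift of -5.0 kcal/mol. For this class (41 counted steps), the median shift is -6.8 kcal/mol and eight of ten fall between -8.6 kcal/mol and -5.0 kcal/mol; among those counted, this step lies at the upper end of that span. For a further step of this class, the reaction energy at B3LYP-D3(BJ)/def2-SVP is estimated as the one at B3LYP/def2-SVP less 6.8 kcal/mol, with a margin of 1.8 kcal/mol, that span's farthest reach from its median; it is the shift's spread that the margin measures: how near either level comes to the true value is another matter. For this step the rule yields -35.7 kcal/mol less 6.8 kcal/mol, that is -42.5 kcal/mol; at B3LYP-D3(BJ)/def2-SVP the calculation gives -40.7 kcal/mol; the two values lie 1.8 kcal/mol apart, inside the margin; taken over unchanged, the value at B3LYP/def2-SVP would lie 5.0 kcal/mol from the one at B3LYP-D3(BJ)/def2-SVP.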